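I start with the drawing: `Br[C:8]([CH:6]=[CH2:7])=[CH2:1].CC(C)(C)C[CH:5]=[O:2]>>CC(C)(C)C[C@H:5]1[CH2:7][CH:6]=[C:8](Br)[CH2:1][O:2]1`. The diene carries a bromine on C8, and C8 also holds the methylene end C1. C6 carries one hydrogen and holds the other methylene end, C7. The aldehyde has a neopentyl group on its carbon C5, with the methylene of that group bonded to C5. O2 is double-bonded to C5.

As drawn, from left to right, this step is a hetero-Diels-Alder reaction of a diene with a heterodienophile.

I read the bonds off the two sides. C7-C5 forms. C1-O2 forms. The product is a ring of six atoms, with the bromine still on C8. C5-O2 drops to a single bond. C7-C6 drops to a single bond. C8-C1 drops to a single bond. C6-C8 rises to a double bond.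

The saddle point between these two sides is endo, with neopentyl as the reference group, and at it the reacting atoms form a ring of six atoms. That saddle point and the minima on both sides were optimised at B3LYP-D3(BJ)/def2-SVP. Every other level here is a single point on those geometries.

What is open? How high is the barrier at that level? What does a change of level do to it, and in which direction? What is the reaction energy at each level? I fix the convention now. The setting, unless another is named: electronic energy, B3LYP-D3(BJ)/def2-SVP, the gas phase, with a barrier measured from the separated molecules.

I take the shifts one at a time, and the barriers only then. I begin with the dispersion term inside the geometry's own level. At B3LYP-D3(BJ)/def2-SVP, in electronic energy, the D3(BJ) dispersion term lowers the barrier, counted from the separated molecules, by 8.4 kcal/mol. Now I step to PBE0-D3(BJ)/def2-SVP. In electronic energy in the gas phase, the change from B3LYP-D3(BJ)/def2-SVP to PBE0-D3(BJ)/def2-SVP//B3LYP-D3(BJ)/def2-SVP lowers the barrier, counted from the separated molecules, by 1.8 kcal/mol. Then I step to M06-2X/def2-TZVP. In electronic energy in the gas phase, the change from B3LYP-D3(BJ)/def2-SVP to M06-2X/def2-TZVP//B3LYP-D3(BJ)/def2-SVP raises the barrier, counted from the separated molecules, by 5.5 kcal/mol.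

Now the barriers themselves, in the same order. I begin with a barrier of 21.6 kcal/mol above the separated molecules, in electronic energy at B3LYP-D3(BJ)/def2-SVP in the gas phase. Beside it I set a barrier of 30.0 kcal/mol above the separated molecules, in electronic energy at B3LYP/def2-SVP//B3LYP-D3(BJ)/def2-SVP in the gas phase. Then I note a barrier of 19.8 kcal/mol above the separated molecules, in electronic energy at PBE0-D3(BJ)/def2-SVP//B3LYP-D3(BJ)/def2-SVP in the gas phase. I close the row with a barrier of 27.1 kcal/mol above the separated molecules, in electronic energy at M06-2X/def2-TZVP//B3LYP-D3(BJ)/def2-SVP in the gas phase.

Now the reaction energies, in that order again. The opening entry is a reaction energy that comes to -26.9 kcal/mol between the separate, relaxed molecules of the two sides, in electronic energy at B3LYP-D3(BJ)/def2-SVP in the gas phase. Next I write a reaction energy that comes to -20.8 kcal/mol between the separate, relaxed molecules of the two sides, in electronic energy at B3LYP/def2-SVP//B3LYP-D3(BJ)/def2-SVP in the gas phase. Then comes a reaction energy that comes to -35.3 kcal/mol between the separate, relaxed molecules of the two sides, in electronic energy at PBE0-D3(BJ)/def2-SVP//B3LYP-D3(BJ)/def2-SVP in the gas phase. The row ends with a reaction energy that comes to -27.9 kcal/mol between the separate, relaxed molecules of the two sides, in electronic energy at M06-2X/def2-TZVP//B3LYP-D3(BJ)/def2-SVP in the gas phase.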